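`C[c:9]1[c:7](O)[c:8](O)[nH][cH:1]1`

Look at what sits on the reacting atoms of this five-membered ring: a hydroxyl group on C8, a hydrogen on C1, the ring nitrogen with its hydrogen between those two, a hydroxyl group on C7 and a methyl group on C9. Write the step out and keep those atoms in view: `C[c:9]1[c:7](O)[c:8](O)[nH][cH:1]1>>C[C:9]1=[C:7](O)[C:8]2(O)N[CH:1]12`. A carbon-carbon bond forms, an aromatic carbon-carbon bond becomes a double bond, two aromatic carbon-carbon bonds become single bonds and two aromatic carbon-nitrogen bonds become single bonds: this step and the other members of its class, steps that start from one molecule, taken from two public data sets and computed anew, share this pattern of bonds. The sorting looks at the changing bonds and at which of them share an atom, at nothing beyond in the molecule; the members hold up to 9 non-hydrogen atoms.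

What is the starting molecule, then? A pyrrole, one molecule on its own, with no partner in the drawing. C1 and C8 flank the nitrogen on its two sides and share no bond as drawn. Which bond has to form? C8-C1, across the ring. C7-C9 rises to a double bond, while C8-C7 and C9-C1 each drop to a single bond. What do you have at the end? Two rings: a three-membered ring of C8, C1 and the nitrogen, sharing C8-C1 with a four-membered ring of C8, C7, C9 and C1. C8 now bears a hydroxyl group, the nitrogen, C7 and C1, all through single bonds; C1 bears a hydrogen, the nitrogen, C8 and C9. C7 carries the hydroxyl group and C9 the methyl group on the new double bond.

The geometries come from B3LYP-D3(BJ)/def2-SVP; the barriers, electronic energies in the gas phase, count from the minimum at the reactant end of the path. -2.5 kcal/mol: by so much this step's barrier moves from B3LYP-D3(BJ)/def2-SVP, 93.4 kcal/mol, to ωB97M-V/def2-TZVP, 90.9 kcal/mol. For that change the class's median is -2.7 kcal/mol over 60 steps computed alike; eight of ten lie between -3.5 kcal/mol and -1.8 kcal/mol; this step lies inside that span. Take the barrier at B3LYP-D3(BJ)/def2-SVP of a next step computed alike and add the median of its class; the barrier at ωB97M-V/def2-TZVP should lie within 0.9 kcal/mol of that: it held in eight of ten or more of these steps. Taken as it is, this step's barrier at B3LYP-D3(BJ)/def2-SVP misses the one at ωB97M-V/def2-TZVP by 2.5 kcal/mol; with the median added it reads 90.7 kcal/mol and misses by 0.2 kcal/mol: within the allowance. This step belongs to the 60 steps counted.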